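Study notes, one step, straight from the drawing: `C/[N:1]=[N+:6](\C)[N-:3]C(=O)C(F)(F)F.CCO[C:8]#[CH:7]>>CCO[C:8]1=[CH:7][N:3](C(=O)C(F)(F)F)[N:6](C)[N:1]1C`. As drawn, from left to right, this step is a 1,3-dipolar cycloaddition of an azimine to an alkyne. The azimine's two outer nitrogens are N1 and N3, and each has its own group: a methyl group on N1, the trifluoroacetyl group on N3, attached through its carbonyl carbon. The middle nitrogen, N6, has a methyl group too. Formal charges as drawn: plus on N6, minus on N3. N1 is tied to N6 by a double bond. The other molecule, ethoxyacetylene, is a terminal alkyne: the ethoxy group sits on C8 through its oxygen, and C7 has the hydrogen. Both atoms of the C8-C7 triple bond take part. Careful with the pairing, it's easy to flip when reading the labels. N1-C8 forms, joining the methyl-bearing nitrogen to the ethoxy-bearing carbon. N3-C7 forms, joining the acylated nitrogen to the hydrogen-bearing carbon. No atom leaves either molecule. On the azimine side, N1-N6 drops to a single bond. On the alkyne side, C8-C7 drops to a double bond. The product is one neutral molecule, built around a five-membered ring of three nitrogens and two carbons. No atom in it carries a formal charge. The two reaction energies told here are taken between the separate, relaxed molecules of the two sides, as the product side's energy less the reactant side's; the class is one in which two molecules become one; geometries, harmonic frequencies and energies are all computed at B3LYP-D3(BJ)/def2-SVP in the gas phase. This step's reaction energy: -71.0 kcal/mol in electronic energy, -66.7 kcal/mol with zero-point energy; the correction is +4.3 kcal/mol. Every vibration keeps some energy even at absolute zero, its zero-point energy; where two molecules join, part of their translation and rotation turns into new vibrations, which add to the product side's zero-point energy. Whatever the class, over 22,029 computed steps in which two molecules become one, the largest with 28 non-hydrogen atoms, the correction has a median of +4.5 kcal/mol, and four in five lie between +3.4 kcal/mol and +5.6 kcal/mol; so a step of no known class is estimated by its electronic reaction energy plus 4.5 kcal/mol, with 1.1 kcal/mol as the margin. That margin comes from the classes counted, most of them cycloadditions, and holds less often outside them. Within the class, over 413 counted steps, the correction has its median at +4.1 kcal/mol; +3.6 kcal/mol to +4.5 kcal/mol holds four of five; the step told here stands inside that range. To estimate the reaction energy with zero-point energy of a further step of this class, add 4.1 kcal/mol to its electronic reaction energy and allow 0.5 kcal/mol (how far that range reaches from its median); the two margins come from how far the corrections scatter; the error of the level itself is in neither. On this step the coarser rule gives -66.5 kcal/mol against -66.7 kcal/mol computed: 0.2 kcal/mol apart, inside the coarser rule's margin of 1.1 kcal/mol. Worked with the class's median, -71.0 kcal/mol plus 4.1 kcal/mol comes to -66.9 kcal/mol, 0.2 kcal/mol from the computed -66.7 kcal/mol, inside the class's margin of 0.5 kcal/mol; here the two rules come equally near.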